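`[CH:8]#[N+:4][CH2-:5].CCOC(=O)C[C:9]#[CH:6]`

I have to make two bonds, C8-C6 and C5-C9, and as drawn I have to break none. Here is the reaction: `[CH:8]#[N+:4][CH2-:5].CCOC(=O)C[C:9]#[CH:6]>>CCOC(=O)C[C:9]1=[CH:6][CH:8]=[N:4][CH2:5]1`. I read the left side atom by atom. C8 carries one hydrogen and a triple bond to N4. N4 bears the positive charge. C5, its neighbour, is a methylene end and bears the negative charge. In the other partner, C6 is the terminal carbon of the triple bond. C9 carries the methylene that leads to the ester group. I join C8 to C6 and C5 to C9, so a ring closes through N4. The product holds a five-membered ring, with the ester side chain on the ring carbon C9. C6-C9 and N4-C8 are each drawn triple on the left and double on the right.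

As drawn, from left to right, this step is a 1,3-dipolar cycloaddition of a nitrile ylide to an alkyne.

I fix my terms now. The level is B3LYP-D3(BJ)/def2-SVP in the gas phase, the energies are given in electronic energy and a barrier is counted from the complex of the two partners, unless something else is named. The bond orders are of Wiberg's kind, in the IAO basis.

I start along the path and watch the two new bonds, C8-C6 and C5-C9: at 25% of the stretch of the path in which the bonds change, the electronic energy at B3LYP-D3(BJ)/def2-SVP in the gas phase is 12.8 kcal/mol above the complex of the two partners, with C8-C6 at 2.45 Å (bond order 0.22), C5-C9 at 2.48 Å (0.20).

Where does the transition state lie? The transition state comes at 26% of the stretch of the path in which the bonds change.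

How high is the barrier? The computed answer is a barrier of 12.8 kcal/mol above the complex of the two partners, in electronic energy at B3LYP-D3(BJ)/def2-SVP in the gas phase. Beside it I set a barrier of 14.0 kcal/mol above the complex of the two partners, in electronic energy at ωB97M-V/def2-TZVP//B3LYP-D3(BJ)/def2-SVP in the gas phase.

How far have the two new bonds come at the transition state? Early or late is judged here by the bond orders: on average the two forming bonds have come 20% of their way at the transition state (early under 40%, late over 60%), which makes it early; the place on the way, in per cent of the stretch, is a second measure.

Which of the two has come further at that point? C5-C9 and C8-C6 are about equally far along at the transition state.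

I commit to that and ask the same thing of the whole path. Do the two bonds change together, or one after the other? Along the path C5-C9 and C8-C6 change together.

Where in the stretch does each of them reach the middle of its change? C8-C6 reaches half of its change at 50% of the stretch of the path in which the bonds change, and C5-C9 reaches half of its change at 47% of that stretch.

The path has a single stage.

I go on along the path and read C8-C6 and C5-C9 again: at 97% of the stretch of the path in which the bonds change, the electronic energy at B3LYP-D3(BJ)/def2-SVP in the gas phase is 75.0 kcal/mol below the complex of the two partners, with C8-C6 at 1.61 Å (bond order 1.03), C5-C9 at 1.63 Å (0.97).

From the point at 97% of that stretch the energy has 12.9 kcal/mol yet to fall to the minimum at the product end of the path. For the whole step the calculation gives a reaction energy that comes to -87.9 kcal/mol between the minima at the two ends of the path, in electronic energy at B3LYP-D3(BJ)/def2-SVP in the gas phase.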